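What sits on the reacting atoms? The step as drawn is `C[C:2](C)=[N+:9]=[N-:4].Clc1cccc(C[C:6]#[CH:3])c1>>C[C:2]1(C)[N:9]=[N:4][CH:3]=[C:6]1Cc1cccc(Cl)c1`. C2 carries two methyl groups and is double-bonded to N9, which bears a formal positive charge, and the terminal nitrogen N4 bears a formal negative charge. On the alkyne, C6 carries a methylene arm that leads to a chlorinated aryl ring, and C3 carries a hydrogen. The step drawn here, read from left to right, is a 1,3-dipolar cycloaddition of a diazo compound to an alkyne. Two bonds form, C2-C6 and N4-C3, while C2-N9 drops to a single bond and C3-C6 drops to a double bond. The product holds a ring of five atoms.

What could be said from these structures alone? The forecaster reasoned that the unactivated alkyne would be a weak partner, with no strong frontier-orbital match. It reasoned that the alkyne must bend at both termini. The high-lying occupied orbital of the diazo compound should still ease the climb. The forecaster expected the loss of the high-energy diazo unit to carry the reaction downhill. The new ring should temper that somewhat.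

A barrier means nothing until its kind of energy and its zero are named. Unless the sentence names something else, read every energy as electronic energy at ωB97M-V/def2-TZVP on geometries from B3LYP-D3(BJ)/def2-SVP in the gas phase and every barrier as measured from the separated molecules. How high, then, is the saddle point? The calculation gives a barrier of 12.7 kcal/mol in electronic energy above the separated molecules at ωB97M-V/def2-TZVP//B3LYP-D3(BJ)/def2-SVP in the gas phase. The blind forecast of 14.0 kcal/mol for the barrier in electronic energy above the separated molecules at ωB97M-V/def2-TZVP//B3LYP-D3(BJ)/def2-SVP in the gas phase came out 1.3 kcal/mol too high, which counts as a hit.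

Is that bare electronic energy the right quantity? The next kind of energy brings a barrier of 14.0 kcal/mol in electronic energy with zero-point energy above the separated molecules at ωB97M-V/def2-TZVP//B3LYP-D3(BJ)/def2-SVP in the gas phase. The enthalpy of activation is the enthalpy difference between the transition state and the starting point, which includes zero-point energy, thermal energy of motion and the pressure-volume term. On that count the saddle point stands at a barrier of 13.3 kcal/mol in enthalpy above the separated molecules at ωB97M-V/def2-TZVP//B3LYP-D3(BJ)/def2-SVP in the gas phase. And in free energy? The answer is a barrier of 26.8 kcal/mol in free energy (harmonic, 1 atm) above the separated molecules at ωB97M-V/def2-TZVP//B3LYP-D3(BJ)/def2-SVP in the gas phase. The treatment of the low modes is a choice of its own, and the alternative yields a barrier of 27.8 kcal/mol in free energy (low modes after Grimme, 1 atm) above the separated molecules at ωB97M-V/def2-TZVP//B3LYP-D3(BJ)/def2-SVP in the gas phase. Does the standard state matter too? The harmonic treatment now brings a barrier of 24.9 kcal/mol in free energy (harmonic, 1 M) above the separated molecules at ωB97M-V/def2-TZVP//B3LYP-D3(BJ)/def2-SVP in the gas phase, and the alternative brings a barrier of 25.9 kcal/mol in free energy (low modes after Grimme, 1 M) above the separated molecules at ωB97M-V/def2-TZVP//B3LYP-D3(BJ)/def2-SVP in the gas phase.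

One question remains about the barrier: where does the count start? The two partners also form a complex at the reactant end of the path, and this minimum is a starting point of its own. From there the calculation has a barrier of 19.4 kcal/mol in electronic energy above the complex of the two partners at ωB97M-V/def2-TZVP//B3LYP-D3(BJ)/def2-SVP in the gas phase. The same zero in free energy yields a barrier of 21.8 kcal/mol in free energy (harmonic, 1 atm) above the complex of the two partners at ωB97M-V/def2-TZVP//B3LYP-D3(BJ)/def2-SVP in the gas phase.

Where does the step lead? The path ends with a -54.1 kcal/mol reaction energy in electronic energy between the minima at the two ends of the path at ωB97M-V/def2-TZVP//B3LYP-D3(BJ)/def2-SVP in the gas phase. The same minima show a -48.4 kcal/mol reaction energy in electronic energy between the minima at the two ends of the path at B3LYP-D3(BJ)/def2-SVP in the gas phase. The two sides stand at a -60.8 kcal/mol reaction energy in electronic energy between the separate, relaxed molecules of the two sides at ωB97M-V/def2-TZVP//B3LYP-D3(BJ)/def2-SVP in the gas phase. The blind forecast of -48.0 kcal/mol for the reaction energy in electronic energy between the separate, relaxed molecules of the two sides at ωB97M-V/def2-TZVP//B3LYP-D3(BJ)/def2-SVP in the gas phase came out 12.8 kcal/mol too high.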